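A: `COc1cccc(C(=O)O[C@H]2CC[C:2](=[O:7])c3ccccc32)c1.[IrH+:6]1<-2<-3<-4<-5(<-[c]6([c]2(C)[c]5(C)[c]3([c-]46C)C)C)<-[NH:3](CC[O:5]1)C>>COc1cccc(C(=O)O[C@H]2CC[C@H:2]([OH:7])c3ccccc32)c1.[Ir+:6]<-1<-2<-3<-45([N:3](C)CC[O:5]5)<-[c]5(C)[c-]1(C)[c]2(C)[c]4(C)[c]35C`. From the methoxy group we cross a benzene ring and reach an ester, whose single-bonded oxygen sits on a stereocentre in a ring fused to a second benzene ring.
B: Methylene groups lead from that stereocentre to the ketone, C2 with O7, and C2 joins the fused benzene ring. The other molecule holds the metal: Ir6 carries H6, and N3 on Ir6 carries H3, a methyl group and a carbon chain ending in O5, itself on Ir6.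
A: Where do our shapes and energies come from?
B: OrbMol v2 (a neural network potential) produced energies and coordinates.
A: What surrounds the metal?
B: At the start Ir6 carries pentamethylcyclopentadienyl and an amino alkoxide.
A: And the overall charge?
B: The whole is neutral, as the charges drawn on the metal and on its ring cancel.
A: What is the step?
B: The drawing shows a transfer of two hydrogens, one from iridium and one from nitrogen, to a carbonyl group.
A: As drawn, C2-H6 and O7-H3 form while Ir6-H6 and N3-H3 break. Which arrangement of ketone and metal was taken?
B: The aromatic ring on C2 faces the ring ligand of Ir6, and the opposite arrangement was not computed.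
A: Do the partners separate?
B: The two drawn molecules form one complex at the start and at the end.
A: Where are we in the cycle?
B: This is a single step of the cycle, from a complex taken as already formed.
A: Now the shape. What holds the two hydrogens at the beginning?
B: Ir6-H6 is 1.60 Å in the first minimum and 1.96 Å at the transition state, and in the first minimum N3-H3 is 1.02 Å, at the transition state 1.13 Å. In the first minimum O7-C2 is 1.22 Å, at the transition state 1.32 Å, in the second minimum 1.41 Å.
A: What does the saddle point look like?
B: At the saddle point the hydride lies nearer to carbon than to the metal but still bridges both, and the proton is on the move. C2-H6 is 1.24 Å at the transition state and 1.10 Å in the second minimum. The angle Ir6-H6-C2 measures 154° in the transition structure, and at the transition state the angle N3-H3-O7 comes to 169°.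
A: How far is the proton from O7 there?
B: No length is given for O7-H3 at the saddle point, where the method is less sure.
A: And once it arrives?
B: In the second minimum O7-H3 measures 0.98 Å.
A: How do N3 and O5 sit on Ir6 along the way?
B: Ir6-N3 runs from 2.16 Å through 2.11 Å in the transition state to 1.97 Å, and at the transition state Ir6-O5 reads 2.01 Å; it is 2.07 Å in the first minimum and 1.97 Å in the second minimum.
A: And the energies?
B: OrbMol v2 imitates ωB97M-V/def2-TZVPD, and a small network taught at this level on similar steps corrected the electronic energies. The electronic energies include no zero-point energy, while a hydrogen moves in this step. Gas-phase electronic energy is meant, counted from the starting form.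
A: The step then takes a climb of 22.5 kcal/mol to the saddle point.
B: The start is one located arrangement of the partners, in one conformer, which need not be the lowest.
A: Where does it finish?
B: Counted from the start, the final form is 3.6 kcal/mol higher. That leaves 18.9 kcal/mol for the reverse step.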